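Take a look at the step as drawn: `C([C@@H](C(N1[C@H]2CCCC[C@H]2C[CH:4]1)=O)C)SC(=O)c1ccccc1.N#C[CH:2]=[CH2:3]>>C1C[C@@H]2[C@H](CC1)N([C@H:4]([CH2:3][CH:2]C#N)C2)C(=O)[C@H](CSC(c1ccccc1)=O)C`. What sits on the reacting atoms? In the substrate, C4 is the radical carbon: it carries one hydrogen and is bonded to a ring methylene and to the amide nitrogen. That nitrogen belongs to a five-membered ring fused to a cyclohexane ring, and its acyl group carries a methyl branch and, through a methylene and a sulfur atom, a benzoyl group. And the acrylonitrile? There C2 bears the cyano group, and C3 is the bare methylene end.

The step is an addition of a carbon radical to an alkene that carries an acceptor group.

Now you ask what has to change. C4-C3 forms, and C3-C2 becomes single. In the product, the radical centre sits on C2, right beside the cyano group, and C4 carries a new carbon substituent. Two questions are open. How close are C4 and C3 at the saddle, and how far has the double bond stretched there?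

In the acrylonitrile you find a C3-C2 distance of 1.33 Å at the path's start. The transition state has C4-C3 measuring 2.25 Å at the saddle and a C3-C2 distance of 1.36 Å at the saddle point. In the product you read a C4-C3 distance of 1.54 Å at the path's product end and a C3-C2 distance of 1.49 Å at the path's end.

How large is the barrier, then? And where does the step finish?

Energies and geometries come from OrbMol v2, which is a neural network potential. Take the energies now: counting starts at the partners' complex, with gas-phase electronic energy. The computation gives a barrier of 3.8 kcal/mol. For the whole step you get a reaction energy of -23.1 kcal/mol, from start to end of the path. Only one starting arrangement and conformer of the partners was followed. The potential was built to copy ωB97M-V with def2-TZVPD.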